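The reactant is a five-membered ring with two nitrogen atoms and three ring carbons, one nitrogen bearing a methyl group; the product is a five-membered ring in which that methyl group sits on a ring carbon that also carries a hydrogen, with two carbon-nitrogen double bonds drawn in the ring. The labelled reaction is `[n:8]1[cH:3][cH:4][n:6]([CH3:2])[cH:5]1>>[N:8]1=[CH:3][C@H:4]([CH3:2])[N:6]=[CH:5]1`. One bond forms, C2-C4, and one bond breaks, C2-N6.

Reactant end of the path, transition state, product end: in that order, the Wiberg orders (IAO basis, at B3LYP-D3(BJ)/def2-SVP) of the bonds that change: C2-C4 0.00, 0.44, 0.99; C2-N6 1.00, 0.46, 0.01; N6-C5 1.24, 1.39, 1.84; C4-C3 1.57, 1.37, 1.00; C3-N8 1.31, 1.44, 1.83; N8-C5 1.56, 1.43, 1.08. The synchronicity at the transition state is 0.89: it is counted only over the bonds that form or break (C2-C4 and C2-N6), not over those that only change their order, and 1 would mean that all of them have gone through the same share of their change in bond order. C2 is the methyl carbon, and it is bonded to the ring nitrogen in the reactant and to the neighbouring ring carbon in the product. In the mode that belongs to the single imaginary frequency of 806i cm-1 at the transition state, C2-N6 has the largest share of the stretching of the two forming and breaking bonds: 59%.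

Atom by atom, the IAO charge, at B3LYP-D3(BJ)/def2-SVP, in e at the reactant end of the path, the transition state, the product end: C2 -0.28, -0.25, -0.37; N6 -0.07, -0.26, -0.30; C4 -0.14, -0.05, -0.03; C3 -0.08, -0.10, 0.03; N8 -0.32, -0.28, -0.30; C5 0.03, 0.01, 0.10. N6 is the ring nitrogen that carries the methyl group in the reactant as drawn, flanked by the ring carbons C4 and C5; in the calculation, among the labelled atoms N6 has become more negative by 0.19 e on the way to the transition state, more than any other. About half of the shift in charge on the labelled atoms is done by the transition state. In the product drawing N6 has no methyl group and is joined to C5 by a double bond. Added up over the changing bonds that end at one atom, the Wiberg orders at the reactant end of the path, at the transition state and at the product end come to: N6 (C2-N6 and N6-C5): 2.24, 1.85, 1.85, at the transition state neither lowest nor highest by as much as 0.10.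

For the passage of the methyl group from nitrogen to the adjacent ring carbon the calculation gives a 65.8 kcal/mol barrier in electronic energy above the minimum at the reactant end of the path at ωB97M-V/def2-TZVP//B3LYP-D3(BJ)/def2-SVP in the gas phase.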